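Note to self, start from the drawing: `COC[CH2:9][C:7](C)(C)[O:8][C:2](SC)=[S:4]>>COC[CH:9]=[C:7](C)C.CS[C:2](=[O:8])[SH:4]`. On the left, C7 carries two methyl groups and O8, and O8 links it to C2, which bears a methylthio group and the doubly bonded S4. Next door, C9 carries H9 and a methoxymethyl group.

The step drawn here, read from left to right, is a Chugaev elimination.

Reading across the arrow, H9-S4 forms, while H9-C9 and C7-O8 break. C9-C7 rises to a double bond, O8-C2 rises to a double bond, and C2-S4 drops to a single bond. That leaves the alkene `COC[CH:9]=[C:7](C)C` and the second product `CS[C:2](=[O:8])[SH:4]`. At the transition state the reacting atoms form a ring of six atoms: H9, C9, C7, O8, C2 and S4.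

The forecaster reasoned that the two methyl groups on C7 would stabilise positive character developing there. The forecaster thought the methoxymethyl group would slightly acidify H9. S4 should be a good hydrogen acceptor. The six-membered arrangement should cost little geometric distortion. The forecaster concluded that this should be one of the easier eliminations of its kind. For the step as a whole, the forecaster argued that turning the thiocarbonyl into a much stronger carbonyl should outweigh the weak sulfur-hydrogen bond. The forecaster expected a downhill step in electronic energy.

So how high is the saddle point? What follows is electronic energy at ωB97M-V/def2-TZVP on geometries from B3LYP-D3(BJ)/def2-SVP in the gas phase, with each barrier counted from the reactant at its lowest located minimum, wherever nothing else is named. The saddle point sits at a barrier of 32.6 kcal/mol above the reactant at its lowest located minimum, in electronic energy at ωB97M-V/def2-TZVP//B3LYP-D3(BJ)/def2-SVP in the gas phase. As for that height, the blind forecast of 32.0 kcal/mol for the barrier in electronic energy above the reactant at its lowest located minimum at ωB97M-V/def2-TZVP//B3LYP-D3(BJ)/def2-SVP in the gas phase proved 0.6 kcal/mol too low, which counts as a hit.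

The same saddle point can be read at other levels. One set of structures, the saddle point and the minima on both sides as optimised at B3LYP-D3(BJ)/def2-SVP, gives a barrier in electronic energy above the reactant at its lowest located minimum in the gas phase of 27.3 kcal/mol at B3LYP-D3(BJ)/def2-SVP, 27.7 kcal/mol at PBE0-D3(BJ)/def2-TZVP, 33.0 kcal/mol at ωB97X-D/def2-SVP and 32.6 kcal/mol at ωB97M-V/def2-TZVP. Next come the shifts, one at a time. With B3LYP-D3(BJ)/def2-SVP as the reference, PBE0-D3(BJ)/def2-TZVP//B3LYP-D3(BJ)/def2-SVP moves the barrier, counted from the reactant at its lowest located minimum, by no more than 0.4 kcal/mol, in electronic energy in the gas phase: the two values count as about the same. In the same comparison, with B3LYP-D3(BJ)/def2-SVP as the reference, ωB97X-D/def2-SVP//B3LYP-D3(BJ)/def2-SVP gives a barrier, counted from the reactant at its lowest located minimum, that is 5.7 kcal/mol higher, in electronic energy in the gas phase.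

Last, where the step leads. The path ends at a reaction energy of 6.9 kcal/mol between the minima at the two ends of the path, in electronic energy at ωB97M-V/def2-TZVP//B3LYP-D3(BJ)/def2-SVP in the gas phase. A second figure is a reaction energy of 6.0 kcal/mol between the minima at the two ends of the path, in electronic energy at B3LYP-D3(BJ)/def2-SVP in the gas phase. The calculation also has a reaction energy of 11.1 kcal/mol between the separate, relaxed molecules of the two sides, in electronic energy at ωB97M-V/def2-TZVP//B3LYP-D3(BJ)/def2-SVP in the gas phase. The blind forecast of -10.0 kcal/mol for the reaction energy in electronic energy between the separate, relaxed molecules of the two sides at ωB97M-V/def2-TZVP//B3LYP-D3(BJ)/def2-SVP in the gas phase proved 21.1 kcal/mol too low.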